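A: Begin with the bonds. In `C/[C:8]([C:7]#[C:6]O)=[C:3](\C)O` one new bond, C3-C7, forms. That is the only bond made, and as drawn nothing breaks.
B: Where do C3 and C7 stand in the reactant?
A: C3 is the alkene carbon that carries a methyl group and a hydroxyl group. It is double-bonded to C8, and C8 carries the other methyl group and the alkyne carbon C7. So C3 and C7 are both attached to C8.
B: Then joining them closes a ring of C3, C7 and C8. What becomes of the multiple bonds?
A: C3-C8 drops to a single bond. C8-C7 rises to a double bond. The triple bond C6-C7 drops to a single bond as drawn, and the bond from C6 to its oxygen rises to a double bond.
B: And C6?
A: In the product `[H]/[O+]=[C-:6]\[C:7]1=[C:8](C)[C:3]1(C)O` C6 lies outside the new ring, drawn with a negative formal charge, next to an oxygen drawn with a positive one and still bearing its hydrogen.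
B: What shape has the saddle point?
A: There the reacting atoms form a ring of three atoms.
B: How high is the climb, and how is it counted?
A: The convention comes before any energy: barriers are counted from the minimum at the reactant end of the path; unless something else is named they are given in electronic energy, in the gas phase, at B3LYP-D3(BJ)/def2-SVP. The calculation gives a barrier of 57.2 kcal/mol in electronic energy above the minimum at the reactant end of the path at B3LYP-D3(BJ)/def2-SVP in the gas phase.
B: And the energy between the two ends of the path?
A: The calculation gives a reaction energy of 47.5 kcal/mol in electronic energy between the minima at the two ends of the path at B3LYP-D3(BJ)/def2-SVP in the gas phase.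
B: How much does the barrier move when other levels are applied to the same set of optimised geometries? Take the same functional stripped of its dispersion term to start.
A: For that change, going from B3LYP-D3(BJ)/def2-SVP to B3LYP/def2-SVP//B3LYP-D3(BJ)/def2-SVP, in electronic energy in the gas phase, moves the barrier, counted from the minimum at the reactant end of the path, by 0.0 kcal/mol, which counts as about the same.
B: Next functional, with the other basis set?
A: Here, going from B3LYP-D3(BJ)/def2-SVP to M06-2X/def2-TZVP//B3LYP-D3(BJ)/def2-SVP, in electronic energy in the gas phase, raises the barrier, counted from the minimum at the reactant end of the path, by 4.6 kcal/mol. Its companion value from the calculation is a reaction energy of 48.6 kcal/mol in electronic energy between the minima at the two ends of the path at M06-2X/def2-TZVP//B3LYP-D3(BJ)/def2-SVP in the gas phase.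
B: And the third functional?
A: In this case, going from B3LYP-D3(BJ)/def2-SVP to ωB97M-V/def2-TZVP//B3LYP-D3(BJ)/def2-SVP, in electronic energy in the gas phase, raises the barrier, counted from the minimum at the reactant end of the path, by 2.1 kcal/mol. The calculation also gives a reaction energy of 46.0 kcal/mol in electronic energy between the minima at the two ends of the path at ωB97M-V/def2-TZVP//B3LYP-D3(BJ)/def2-SVP in the gas phase.
B: Put the four barriers side by side for me.
A: As the calculation has it, on the geometries optimised at B3LYP-D3(BJ)/def2-SVP, the saddle point's and those of the minima on both sides, the barrier in electronic energy above the minimum at the reactant end of the path in the gas phase comes to 57.3 kcal/mol at B3LYP/def2-SVP, 61.8 kcal/mol at M06-2X/def2-TZVP, 59.3 kcal/mol at ωB97M-V/def2-TZVP and 57.2 kcal/mol at B3LYP-D3(BJ)/def2-SVP.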